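Which bonds have to be made and broken in `CC[C:8](CCC#N)([CH2:5]C)[S@:9](C)=[O:1]>>CC/[C:8](CCC#N)=[CH:5]\C.C[S:9][OH:1]`?

The step drawn here, read from left to right, is a sulfoxide syn elimination. One bond forms and two break: H5-O1 forms, while H5-C5 and C8-S9 break. H5 passes from C5 to O1, and S9 leaves C8. The left side is a single molecule, the sulfoxide. Its sulfur, S9, carries a methyl group, O1 and C8, and is drawn as a stereocentre. C8 carries S9, an ethyl group, a cyanoethyl chain and C5. C5 is the methylene carbon of a second ethyl group, bearing a methyl group, H5 and one further hydrogen. The right side has two molecules. One is the alkene, in which C5-C8 rises to a double bond. In this alkene, C5 carries a methyl group and one hydrogen, C8 carries the ethyl group and the cyanoethyl chain, and the methyl and ethyl groups are drawn cis. The other molecule is methanesulfenic acid, in which S9 is bonded to a methyl group and O1, and O1 bears the former H5. The sulfur-oxygen bond is drawn double on the left and single on the right.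

Barriers are told in electronic energy, at B3LYP-D3(BJ)/def2-SVP; barriers are heights above the reactant at its lowest located minimum; the geometries are those optimised in the gas phase, and a solvent model enters by single-point energies on them. This step's barrier is 23.7 kcal/mol in a conductor-like polarizable continuum model of acetonitrile and 23.2 kcal/mol in the SMD (solvation model based on density) continuum model of acetonitrile; that makes a shift of -0.5 kcal/mol. Taking the 117 counted steps of the class together, the median of the shifts is -0.7 kcal/mol, and -1.0 kcal/mol to -0.4 kcal/mol is the span of eight in ten; this step, itself not counted, lies within that span. Where a further step of this class comes in, the barrier in the conductor-like model of acetonitrile less 0.7 kcal/mol serves as the estimate of the one in the SMD model of acetonitrile, the margin being 0.3 kcal/mol (so far does the span reach from its median); the margin tells how well the one model's barrier can stand in for the other's, nothing on either model's accuracy. This step's barrier by the rule is 23.7 kcal/mol less 0.7 kcal/mol, which is 23.0 kcal/mol, beside 23.2 kcal/mol computed in the SMD model of acetonitrile; the two lie 0.2 kcal/mol apart, inside the margin; had nothing been taken off, 0.5 kcal/mol would lie between the two. On the same geometries the more reliable ωB97M-V/def2-TZVP puts this step's gas-phase barrier 12.7 kcal/mol higher than B3LYP-D3(BJ)/def2-SVP does.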